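Let us start with what stands on the board. The diazo compound `C[CH:7]=[N+:3]=[N-:1]` carries a methyl group and one hydrogen on C7; C7 is bonded to N3, and N3 to the terminal N1, which bears the formal negative charge while N3 bears the positive one. The alkene `C[C:2](C)=[CH2:8]` has two methyl groups on C2 and a bare methylene end at C8. In the product `C[C@H:7]1[N:3]=[N:1][C:2](C)(C)[CH2:8]1` a five-membered ring has closed, so two new bonds are needed. C7-C8 forms. N1-C2 forms. C8-C2 drops to a single bond, and so does C7-N3. The methyl-bearing carbon of the diazo compound thus joins the methylene end, and the terminal nitrogen joins the carbon with the two methyl groups.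

How high is the saddle point of this ring closure, and what do we mean when we quote one number for it? We need a convention before we write anything: energies are given in electronic energy at ωB97M-V/def2-TZVP//B3LYP-D3(BJ)/def2-SVP in the gas phase, unless something else is named, and a barrier is counted from the separated molecules.

With that fixed, we write down a barrier of 15.8 kcal/mol in electronic energy above the separated molecules at ωB97M-V/def2-TZVP//B3LYP-D3(BJ)/def2-SVP in the gas phase. Now we walk along the kinds of energy. Once the vibrations enter, the calculation has a barrier of 17.3 kcal/mol in electronic energy with zero-point energy above the separated molecules at ωB97M-V/def2-TZVP//B3LYP-D3(BJ)/def2-SVP in the gas phase. The enthalpy of activation is the enthalpy of the saddle point minus that of the starting molecules, thermal terms included. For our step it appears as a barrier of 16.5 kcal/mol in enthalpy above the separated molecules at ωB97M-V/def2-TZVP//B3LYP-D3(BJ)/def2-SVP in the gas phase. What happens on the way to free energy? We find that going from electronic energy to free energy (harmonic, 1 atm) at B3LYP-D3(BJ)/def2-SVP in the gas phase raises the barrier, counted from the separated molecules, by 13.9 kcal/mol. The number itself is a barrier of 29.7 kcal/mol in free energy (harmonic, 1 atm) above the separated molecules at ωB97M-V/def2-TZVP//B3LYP-D3(BJ)/def2-SVP in the gas phase. Treating the low modes differently, we obtain a barrier of 29.7 kcal/mol in free energy (low modes after Grimme, 1 atm) above the separated molecules at ωB97M-V/def2-TZVP//B3LYP-D3(BJ)/def2-SVP in the gas phase. Changing the standard state leaves us with a barrier of 27.8 kcal/mol in free energy (harmonic, 1 M) above the separated molecules at ωB97M-V/def2-TZVP//B3LYP-D3(BJ)/def2-SVP in the gas phase.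

Next we hold the geometries and change the method: keeping the structures of the saddle point and of the minima on both sides as B3LYP-D3(BJ)/def2-SVP gave them, the barrier in electronic energy above the separated molecules in the gas phase is 12.2 kcal/mol at B3LYP-D3(BJ)/def2-SVP, 14.6 kcal/mol at B3LYP-D3(BJ)/def2-TZVP, 13.7 kcal/mol at M06-2X/6-31G(d), 17.8 kcal/mol at ωB97X-D/def2-TZVP and 15.8 kcal/mol at ωB97M-V/def2-TZVP. Seen as shifts, set against B3LYP-D3(BJ)/def2-SVP, B3LYP-D3(BJ)/def2-TZVP//B3LYP-D3(BJ)/def2-SVP raises the barrier, counted from the separated molecules, by 2.4 kcal/mol, both in electronic energy in the gas phase. Likewise, set against B3LYP-D3(BJ)/def2-SVP, M06-2X/6-31G(d)//B3LYP-D3(BJ)/def2-SVP raises the barrier, counted from the separated molecules, by 1.5 kcal/mol, both in electronic energy in the gas phase. And set against B3LYP-D3(BJ)/def2-SVP, ωB97X-D/def2-TZVP//B3LYP-D3(BJ)/def2-SVP raises the barrier, counted from the separated molecules, by 5.6 kcal/mol, both in electronic energy in the gas phase.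

What does a surrounding medium do to the same saddle point? For the one solvent, going from the gas phase to the SMD (solvation model based on density) continuum model of toluene at B3LYP-D3(BJ)/def2-SVP, in electronic energy, moves the barrier, counted from the separated molecules, by 0.0 kcal/mol, which counts as about the same. For the other, going from the gas phase to the SMD (solvation model based on density) continuum model of acetonitrile at B3LYP-D3(BJ)/def2-SVP, in electronic energy, moves the barrier, counted from the separated molecules, by 0.1 kcal/mol, which counts as about the same.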